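In the reactant `C[N+:2](C)(C)[N-:4][C:1](=[O:9])[CH2:8]C#N`, three methyl groups sit on the positively charged N2, and the negatively charged N4 next to it bears the acyl carbon C1. C1 carries the carbonyl oxygen O9 and the methylene carbon C8, and C8 bears a cyano group. The product side holds two molecules, `C[N:2](C)C` and `N#C[CH2:8][N:4]=[C:1]=[O:9]`. As drawn, from left to right, this step is a Curtius-type rearrangement of an N-acyl aminimide, the carbon group passing from the acyl carbon to nitrogen as the tertiary amine leaves. The reactant is a single molecule with formal charges of opposite sign on two adjacent nitrogen atoms, and its net charge is zero. One product is trimethylamine, a neutral amine with N2 as its nitrogen. The other is an isocyanate with a cyanomethyl group on its nitrogen N4, and no atom in it bears a formal charge. One bond is new on the product side: C8-N4 forms. Two bonds are gone: C8-C1 breaks and N4-N2 breaks. C1-N4 rises to a double bond. N2 has four neighbours in the reactant and three in the amine. N4 has two neighbours on each side: N2 and C1 in the reactant, C8 and C1 in the isocyanate. C1 has three neighbours in the reactant and two in the isocyanate, N4 and O9. A reaction energy is the difference between the separate, relaxed molecules of the two sides; all energies are electronic energies in the gas phase; one set of geometries, optimised at B3LYP-D3(BJ)/def2-SVP, serves both levels. For this step the calculation gives a reaction energy of -10.5 kcal/mol at B3LYP-D3(BJ)/def2-SVP and of -7.3 kcal/mol at ωB97M-V/def2-TZVP; the shift is +3.2 kcal/mol. Over 33 counted steps of this class, the shift has its median at +3.1 kcal/mol; +2.3 kcal/mol to +3.3 kcal/mol holds eight of ten; this step is among those counted and lies inside that span. As to a further step of the class, add 3.1 kcal/mol to its reaction energy at B3LYP-D3(BJ)/def2-SVP to estimate the one at ωB97M-V/def2-TZVP, usually to within 0.8 kcal/mol (how far that span reaches from its median); the margin tells how well the one level can stand in for the other in this class, not how accurate either is. On this step: -10.5 kcal/mol plus 3.1 kcal/mol gives -7.4 kcal/mol; at ωB97M-V/def2-TZVP the calculation gives -7.3 kcal/mol; the difference, 0.1 kcal/mol, is inside the margin; the rule aside, 3.2 kcal/mol separates the value at B3LYP-D3(BJ)/def2-SVP from the value at ωB97M-V/def2-TZVP.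

How often such an estimate holds was counted on some computed cases of the class; for further cases it may hold less often.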